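In `C[C:8]1=[N+:5]([O-:3])CCC1` the atom C8 carries a methyl group and is double-bonded to N5, which bears the formal positive charge and carries O3 with the formal negative charge; C8 and N5 belong to a five-membered ring closed by three methylene groups. In `CO/[CH:7]=[CH:2]/C` the double bond joins C7, which carries a methoxy group, to C2, which carries a methyl group. The reaction as drawn is `C[C:8]1=[N+:5]([O-:3])CCC1.CO/[CH:7]=[CH:2]/C>>CO[C@@H:7]1[C@@:8]2(C)CCC[N:5]2[O:3][C@H:2]1C`. The step drawn here, read from left to right, is a 1,3-dipolar cycloaddition of a nitrone to an alkene.

Two bonds form, C8-C7 and O3-C2. In the same step, C8-N5 drops to a single bond and C7-C2 drops to a single bond. The drawn product has two fused five-membered rings, with the methoxy group still on C7 and the methyl group still on C2. At the saddle point the reacting atoms form a ring of five atoms, and its shape is endo. That saddle point and the minima on both sides were optimised at B3LYP-D3(BJ)/def2-SVP, and every other level here is a single point on those optimised structures. How high is the barrier at each level? How far does the number differ from level to level? What reaction energy does each level give?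

The setting, unless another is named: electronic energy, B3LYP-D3(BJ)/def2-SVP, the gas phase, with a barrier measured from the separated molecules.

The first comparison keeps the functional and its dispersion term and changes the basis set. From B3LYP-D3(BJ)/def2-SVP to B3LYP-D3(BJ)/6-31G(d)//B3LYP-D3(BJ)/def2-SVP the barrier, counted from the separated molecules, moves by 0.1 kcal/mol: the two values count as about the same; both barriers are in electronic energy in the gas phase. The next level keeps that basis set and leaves the dispersion term out. From B3LYP-D3(BJ)/def2-SVP to B3LYP/6-31G(d)//B3LYP-D3(BJ)/def2-SVP the barrier, counted from the separated molecules, rises by 10.8 kcal/mol; both barriers are in electronic energy in the gas phase. The last two levels share one basis set and differ from each other in the functional. From B3LYP-D3(BJ)/def2-SVP to M06-2X/6-311+G(d,p)//B3LYP-D3(BJ)/def2-SVP the barrier, counted from the separated molecules, rises by 4.3 kcal/mol; both barriers are in electronic energy in the gas phase. From B3LYP-D3(BJ)/def2-SVP to ωB97X-D/6-311+G(d,p)//B3LYP-D3(BJ)/def2-SVP the barrier, counted from the separated molecules, rises by 5.8 kcal/mol; both barriers are in electronic energy in the gas phase.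

Now the barriers themselves, in the same order. The calculation opens with an 18.5 kcal/mol barrier above the separated molecules, in electronic energy at B3LYP-D3(BJ)/def2-SVP in the gas phase. The same saddle point then carries an 18.6 kcal/mol barrier above the separated molecules, in electronic energy at B3LYP-D3(BJ)/6-31G(d)//B3LYP-D3(BJ)/def2-SVP in the gas phase. Next in line is a 29.3 kcal/mol barrier above the separated molecules, in electronic energy at B3LYP/6-31G(d)//B3LYP-D3(BJ)/def2-SVP in the gas phase. Single points then give a 22.8 kcal/mol barrier above the separated molecules, in electronic energy at M06-2X/6-311+G(d,p)//B3LYP-D3(BJ)/def2-SVP in the gas phase. The last barrier is a 24.3 kcal/mol barrier above the separated molecules, in electronic energy at ωB97X-D/6-311+G(d,p)//B3LYP-D3(BJ)/def2-SVP in the gas phase.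

The reaction energies come in that order too. The starting value is a -21.2 kcal/mol reaction energy between the separate, relaxed molecules of the two sides, in electronic energy at B3LYP-D3(BJ)/def2-SVP in the gas phase. Then comes a -22.6 kcal/mol reaction energy between the separate, relaxed molecules of the two sides, in electronic energy at B3LYP-D3(BJ)/6-31G(d)//B3LYP-D3(BJ)/def2-SVP in the gas phase. The step next shows a -14.0 kcal/mol reaction energy between the separate, relaxed molecules of the two sides, in electronic energy at B3LYP/6-31G(d)//B3LYP-D3(BJ)/def2-SVP in the gas phase. Single points also give a -26.9 kcal/mol reaction energy between the separate, relaxed molecules of the two sides, in electronic energy at M06-2X/6-311+G(d,p)//B3LYP-D3(BJ)/def2-SVP in the gas phase. The last entry is a -23.6 kcal/mol reaction energy between the separate, relaxed molecules of the two sides, in electronic energy at ωB97X-D/6-311+G(d,p)//B3LYP-D3(BJ)/def2-SVP in the gas phase. Endo and exo go by the alkene's methyl group here, and not by its ether group.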